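`N#CC[C@H:6]1[CH:8]=[CH:9][CH2:4][S@:7](=O)[O:1]1`

A methylene carrying a cyano group sits on C6 of `N#CC[C@H:6]1[CH:8]=[CH:9][CH2:4][S@:7](=O)[O:1]1`, and C6 also holds one hydrogen and O1. C4 is a ring methylene bonded to S7, and S7 also carries O1 and an oxygen outside the ring. C8 and C9 share the ring's double bond, each with one hydrogen; C8 is bonded to C6 and C9 to C4. The ring has six atoms: O1, S7, C4, C9, C8 and C6. C6 and S7 are drawn as stereocentres.

What does the whole step look like? It is drawn as `N#CC[C@H:6]1[CH:8]=[CH:9][CH2:4][S@:7](=O)[O:1]1>>N#CC/[CH:6]=[CH:8]\[CH:9]=[CH2:4].O=[S:7]=[O:1]`. The step drawn here, read from left to right, is a retro-hetero-Diels-Alder loss of sulfur dioxide from a sultine to a diene.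

What stands on the product side? One product is the open-chain diene `[CH2:4]=[CH:9]/[CH:8]=[CH:6]\CC#N`, with C4 as its methylene end and the cyano-bearing methylene on C6. The drawing places that methylene and C9 cis across C8-C6. The other product is sulfur dioxide, `O=[S:7]=[O:1]`, in which S7 holds O1 and the oxygen from outside the ring.

Which bonds are gone, and which are new? C4-S7 and C6-O1 break, and the ring opens. No pair of atoms that stood apart in the reactant becomes bonded.

Which bonds change order as drawn? C4-C9 rises to a double bond. C8-C6 rises to a double bond. C9-C8 drops to a single bond. O1-S7 rises to a double bond.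

The geometries come from B3LYP-D3(BJ)/def2-SVP and stay the same at both levels; reaction energies are differences between the separate, relaxed molecules of the two sides; the energies are electronic, in the gas phase. The reaction energy of this step is 9.2 kcal/mol at B3LYP/def2-SVP, 16.8 kcal/mol at B3LYP-D3(BJ)/def2-SVP; the shift is +7.6 kcal/mol. Over 326 counted steps of this class, the shift has a median of +7.7 kcal/mol, eight of ten from +6.0 kcal/mol to +8.9 kcal/mol; this step is among those counted and lies inside that span. For a further step of this class, the reaction energy at B3LYP-D3(BJ)/def2-SVP is estimated as the one at B3LYP/def2-SVP plus 7.7 kcal/mol, allowing 1.7 kcal/mol, as far as that span reaches from the median; that margin is on the change of level alone. For this step the rule yields 9.2 kcal/mol plus 7.7 kcal/mol, that is 16.9 kcal/mol; the value computed at B3LYP-D3(BJ)/def2-SVP is 16.8 kcal/mol; the difference, 0.1 kcal/mol, is inside the margin. A basis as small as def2-SVP describes oxidised sulfur poorly. This step's reaction energy is better taken from ωB97M-V/def2-TZVP, which on the same geometries gives +11.3 kcal/mol.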